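`C=CC[N+:9](=[CH2:4])[O-:8].C/[CH:5]=[CH:6]/[N+](=O)[O-]`

Two bonds have to be made, C4-C6 and O8-C5, in `C=CC[N+:9](=[CH2:4])[O-:8].C/[CH:5]=[CH:6]/[N+](=O)[O-]>>C=CC[N:9]1[CH2:4][C@H:6]([N+](=O)[O-])[C@@H:5](C)[O:8]1`. Two bonds are lowered in order: C4-N9 drops to a single bond, and C6-C5 drops to a single bond. N9-O8 is drawn as a single bond on both sides.

Which atoms meet which? The nitrone supplies three atoms in a row, C4, N9 and O8. C4 is a methylene end doubly bonded to N9, and N9 and O8 carry the formal plus and minus charges. The nitroalkene supplies two atoms, C5 and C6, joined by a double bond drawn trans. C5 bears the methyl group and C6 bears the nitro group. So the methylene end C4 meets the nitro-bearing carbon C6, and O8 meets the methyl-bearing carbon C5.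

What does the product look like? It is an isoxazolidine, a five-membered ring of N9, C4, C6, C5 and O8, with N9-O8 as one of its ring bonds. The formal charges on N9 and O8 are gone as drawn, while the nitro group keeps its own. C6 and C5 each carry four different substituents and are stereocentres in the drawn product. The allyl group on N9 comes through intact, and its terminal double bond takes no part in the step.

What shape does the passage take? C4-C6 and O8-C5 form in the same step. At the saddle point the reacting atoms C4, N9, O8, C5 and C6 form a ring of five atoms, and the arrangement is endo.

How high is this barrier, and how far does the figure differ when the same saddle point is recomputed in other surroundings?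

Each number in a solvent rests on single points at the gas-phase geometries, in electronic energy at B3LYP-D3(BJ)/def2-SVP, and is set against the gas phase; the barrier is counted from the complex of the two partners; up to 0.5 kcal/mol counts as about the same. The calculation finds a barrier of 10.7 kcal/mol in the gas phase. The conductor-like model lowers the barrier by 0.1 kcal/mol in acetonitrile and leaves it unchanged to the tenth of a kcal/mol in toluene: both count as about the same as in the gas phase. SMD lowers the barrier by 0.4 kcal/mol in acetonitrile and lowers it by 0.1 kcal/mol in toluene: both count as about the same as in the gas phase. For each solvent the two continuum models, the conductor-like one and SMD, give barriers within 0.5 kcal/mol of each other.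

What happens at the reacting atoms themselves?

The charges are IAO charges. The labelled atoms are C4 and N9 of the nitrone's carbon-nitrogen double bond, its oxygen O8, and the alkene carbons C5 and C6; at them C4-C6 and O8-C5 form, C4-N9 and C6-C5 each drop to a single bond, and N9-O8 is drawn single on both sides. The labelled atoms bear 0.31 e less charge, whatever its sign, at the transition state than at the reactant end of the path. Of every 100 steps computed alike whose labelled atoms bear over 0.10 e less charge, signs aside, at the transition state, acetonitrile in the conductor-like model lowers the barrier in 31, leaves it about the same in 36 and raises it in 33: this step is one of the 36 with about the same barrier; in SMD acetonitrile leaves this step's barrier about the same.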